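`C[C:8]#[N+:2][CH2-:5].COC(=O)[C:6]#[C:4]C(F)(F)F`

Student: How high is the barrier when these two molecules close the ring, and what does the transition state look like?

Tutor: Let me begin with what a forecaster who saw only the drawings thought on meeting them. The forecaster thought, probably mistakenly, that the methylene end C5 would act as the nucleophilic terminus of its molecule, a role that in a simple nitrile ylide usually falls to the nitrile carbon C8. It reasoned that the alkyne carbon C4 should be the spot such a nucleophile seeks, since bonding there would push electron density toward the ester carbonyl. The forecaster argued that the trifluoromethyl group on C4 would add to that pull. From this it expected a skewed geometry, with the C5-C4 contact clearly shorter than the C8-C6 contact. The forecaster judged that the orbitals of the two molecules would lie close in energy and that the intrinsic barrier should therefore be low. It thought that tightening two molecules into a cyclic arrangement would add an entropic cost to the free energy. The forecaster also reasoned that the step would release much energy, so the transition state should come early, with both new bonds still long.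

Now the structures themselves, and names for them: partner A is `[CH2-:5][N+:2]#[C:8]C`, which bears N2, C5 and C8, and partner B is `COC(=O)[C:6]#[C:4]C(F)(F)F`, which bears C4 and C6. The whole change is `C[C:8]#[N+:2][CH2-:5].COC(=O)[C:6]#[C:4]C(F)(F)F>>COC(=O)[C:6]1=[C:4](C(F)(F)F)[CH2:5][N:2]=[C:8]1C`. Read off the drawing, C8-C6 forms and C5-C4 forms, and a five-membered ring results in the product `COC(=O)[C:6]1=[C:4](C(F)(F)F)[CH2:5][N:2]=[C:8]1C`. The triple bond C6-C4 drops to a double bond, and so does the triple bond N2-C8.

The geometry is the natural place to start. The optimised saddle point has C8-C6 at 2.62 Å at the transition state. On this contact, the forecast of 2.65 Å for C8-C6 was 0.03 Å too long, which counts as a hit. The other contact, at the methylene end, comes out as C5-C4 at 2.61 Å. Here the forecast of 2.20 Å for C5-C4 was 0.41 Å too short. Set side by side, C8-C6 at the transition state, 2.62 Å, and C5-C4, 2.61 Å, are about the same.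

Lengths tell only part of how much bonding there is, and for the rest we need a convention: bond orders are Wiberg bond orders in the IAO basis and charges are IAO charges, at B3LYP-D3(BJ)/def2-SVP. With it, C8-C6 has covered 8% of the way to its product bond order at the transition state, and C5-C4 has covered 12% of the way to its product bond order. The alkyne keeps a C6-C4 bond order of 2.59. Electrons have already moved between the molecules, because partner A has given up 0.21 e of charge at the transition state. As for where the saddle point sits along the path, the blind forecast that the transition state would be early holds: the transition state is early.

That leaves your question about the height. One more convention before any energy: barriers are counted from the complex of the two partners; unless something else is named they are given in free energy (harmonic, 1 M), in the gas phase, at M06-2X/def2-TZVP//B3LYP-D3(BJ)/def2-SVP. At the far end of the path the calculation finds a reaction energy of -87.3 kcal/mol in free energy (harmonic, 1 M) between the minima at the two ends of the path at M06-2X/def2-TZVP//B3LYP-D3(BJ)/def2-SVP in the gas phase. The climb itself comes out as a 2.9 kcal/mol barrier in free energy (harmonic, 1 M) above the complex of the two partners at M06-2X/def2-TZVP//B3LYP-D3(BJ)/def2-SVP in the gas phase. The blind forecast of 8.0 kcal/mol for the barrier in free energy (harmonic, 1 M) above the complex of the two partners at M06-2X/def2-TZVP//B3LYP-D3(BJ)/def2-SVP in the gas phase was 5.1 kcal/mol too high.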